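`C/[N+:2]([CH2-:3])=[CH:5]/C.FC(F)(F)[CH:7]=[CH2:8]>>C[N:2]1[CH2:3][CH2:8][C@@H:7](C(F)(F)F)[C@@H:5]1C`

`C/[N+:2]([CH2-:3])=[CH:5]/[C:1](C)=O.FC(F)(F)[CH:7]=[CH2:8]>>C[N:2]1[CH2:3][CH2:8][C@H:7](C(F)(F)F)[C@H:5]1[C:1](C)=O`

One class holds both reactions shown: taken from left to right as drawn, either one is a 1,3-dipolar cycloaddition of an azomethine ylide to an alkene.

The single change between the two structures is the group on C5 of the ylide: a methyl group in the methyl member and, in the acetyl member, an acetyl group bound through its carbonyl carbon C1. On the left-hand side of each reaction stand two molecules. One is the azomethine ylide, in which N2 carries a methyl group and a formal positive charge, C3 is a methylene end with a formal negative charge, and a double bond joins N2 to C5. The other is an alkene whose double bond joins C7, bearing a trifluoromethyl group, to the methylene end C8. On the right-hand side stands one molecule, with a ring of five atoms: N2, C3, C8, C7 and C5. For both members the right-hand side has two new bonds, C5-C7 and C3-C8. The double bond between N2 and C5 is a single bond in the ring, the C7-C8 double bond drops to a single bond, and the two formal charges are gone. The changed group stands on C5 on both sides, on an atom whose bonds change; on the right-hand side C5 is a ring atom.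

Both reaction energies are defined alike: the difference between the separate, relaxed molecules of the two sides, with the left-hand side subtracted; gas phase and electronic energy are common to the four reaction energies; which member has the lower, that is the more negative, reaction energy is said only for differences above 1.0 kcal/mol; at neither level is a structure relaxed again: reactants and products stand as optimised at B3LYP-D3(BJ)/def2-SVP.

Taken at M06-2X/def2-TZVP, the reaction energy is -72.8 kcal/mol in the methyl member's case and -55.3 kcal/mol in the acetyl member's; the two differ by 17.5 kcal/mol, with the methyl member the lower.

For the reaction energy at ωB97M-V/def2-TZVP the calculation returns -76.5 kcal/mol for the methyl member and -59.3 kcal/mol for the acetyl member; the difference comes to 17.2 kcal/mol, and the lower value belongs to the methyl member.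

On paper, the acetyl member's reaction forwards and the methyl member's backwards add up to an exchange, whose energy is the acetyl member's reaction energy less the methyl member's.

On going from M06-2X/def2-TZVP to ωB97M-V/def2-TZVP the reaction energy of the methyl member shifts by -3.7 kcal/mol, the one of the acetyl member by -4.0 kcal/mol: the difference goes from +17.5 kcal/mol to +17.2 kcal/mol, a change of 0.3 kcal/mol.

For 603 counted pairs from 487 reactions of the class, by size, reaction energies shift by 4.4 kcal/mol in the median and differences change by 0.3 kcal/mol; eight in ten differences change by no more than 0.7 kcal/mol; a lower member is named at M06-2X/def2-TZVP in 473 pairs; at ωB97M-V/def2-TZVP that member stays lower in 445, gives way in none, and the call is too close in 28; the pairs counted for the class include this pair.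

If a further pair from the class is to be judged, the difference at ωB97M-V/def2-TZVP can be put equal to the one at M06-2X/def2-TZVP, a rule that is off by 0.7 kcal/mol or less eight times out of ten; of the 473 ranked pairs the ranking survives in 445; for a single reaction energy the median shift is 4.4 kcal/mol: at least twice a difference's 0.3 kcal/mol; the accuracy of either level is not what these counts test.

Carried over unchanged, this pair's difference would be off by 0.3 kcal/mol, within the 0.7 kcal/mol allowed; the methyl member stays the lower member, at M06-2X/def2-TZVP and at ωB97M-V/def2-TZVP.

How often such an estimate holds was counted on some computed cases of the class; for further cases it may hold less often.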